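Exam question: for the step `CC[C:4]#[N+:3][CH2-:7].C/[CH:2]=[CH:8]\C1OCCO1>>CC[C:4]1=[N:3][CH2:7][C@@H:2](C)[C@H:8]1C1OCCO1`, which bonds change, where does the transition state lie, and how high is the barrier?

Answer: the structures come first. C4 carries an ethyl group and is drawn with a triple bond to N3, which bears the formal positive charge. N3 is also joined to C7, a methylene end that bears the formal negative charge. This partner therefore has a carbon at each end of its three-atom chain C4, N3, C7: C4 has the ethyl group and C7 has only hydrogens. In the other partner, C2 and C8 are joined by a double bond. C2 carries a methyl group, and C8 carries a ring with two oxygen atoms, attached through the ring carbon that stands between those oxygens.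

Two bonds form: C4-C8 and C7-C2. C4 thus meets the carbon with the ring, and C7 meets the carbon with the methyl group. A ring closes through C4, N3, C7, C2 and C8, C8-C2 drops to a single bond, and C4-N3 drops from a triple to a double bond. The drawn product holds a five-membered ring.

The step drawn here, read from left to right, is a 1,3-dipolar cycloaddition of a nitrile ylide to an alkene.

In what comes, energies are given in electronic energy at B3LYP-D3(BJ)/def2-SVP in the gas phase and a barrier is counted from the complex of the two partners, unless something else is named, and the bond orders are of Wiberg's kind, in the IAO basis. The path runs in one stage.

The atoms to watch along the path are C4 with C8 and C7 with C2. At 25% of the stretch of the path in which the bonds change, the electronic energy at B3LYP-D3(BJ)/def2-SVP in the gas phase is 7.2 kcal/mol above the complex of the two partners, with C4-C8 at 2.56 Å (bond order 0.12), C7-C2 at 2.74 Å (0.12).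

Where does the transition state lie on this path? 38% of the stretch of the path in which the bonds change lies before the transition state.

How far have the bond changes come there? Judged by how far the bond changes have come at the transition state, 21% on average (under 40% early, over 60% late), the transition state is early; the per cent of the stretch says where it lies on the way, which is another measure.

How high is the transition state? The computed profile has a barrier of 8.0 kcal/mol in electronic energy above the complex of the two partners at B3LYP-D3(BJ)/def2-SVP in the gas phase. Beside it stands a barrier of 9.6 kcal/mol in electronic energy above the complex of the two partners at ωB97M-V/def2-TZVP//B3LYP-D3(BJ)/def2-SVP in the gas phase.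

Back on the path, the bonds to read are C4-C8 and C7-C2. At 75% of the stretch of the path in which the bonds change, the electronic energy at B3LYP-D3(BJ)/def2-SVP in the gas phase is 16.0 kcal/mol below the complex of the two partners, with C4-C8 at 2.05 Å (bond order 0.70), C7-C2 at 1.95 Å (0.78).

At 75% of that stretch the path is not yet at its end: the energy there lies 51.0 kcal/mol above the minimum at the product end of the path. The calculation gives a reaction energy that comes to -67.0 kcal/mol in electronic energy between the minima at the two ends of the path at B3LYP-D3(BJ)/def2-SVP in the gas phase. For steps of this kind the more reliable ωB97M-V/def2-TZVP puts the reaction energy about 8 kcal/mol lower than B3LYP-D3(BJ)/def2-SVP does, which would make it about -75 kcal/mol for this step.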